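`C=CC[N:1]=[N+:6]=[N-:3].C/[CH:5]=[CH:2]/OC(F)(F)F`

We begin at the board with a ring of five atoms in which the bonds change: N1, N6 and N3 from one partner, C2 and C5 from the other. Here is the whole reaction as drawn: `C=CC[N:1]=[N+:6]=[N-:3].C/[CH:5]=[CH:2]/OC(F)(F)F>>C=CC[N:1]1[N:6]=[N:3][C@@H:2](OC(F)(F)F)[C@@H:5]1C`. As drawn, from left to right, this step is a 1,3-dipolar cycloaddition of an azide to an alkene.

Let us read the left side slowly. In the azide, N1 carries the allyl group, and the three nitrogens form a chain, N1, N6, N3, with a formal positive charge on N6 and a formal negative charge on N3. The allyl group keeps its own carbon-carbon double bond on both sides of the arrow, and that double bond stays outside our ring. In the alkene, C5 carries the methyl group, C2 carries the oxygen of the trifluoromethoxy group, and a double bond joins the two carbons.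

Now the right side. Two bonds form, N1-C5 and N3-C2, and a ring closes through them. N1-N6 drops to a single bond, and C5-C2 drops to a single bond as well. The formal charges of the azide are gone from the drawing of the product. C2 keeps its oxygen, C5 keeps its methyl group and N1 keeps its allyl group.

Two matters are open for us, and we take them in turn. For our talk about bonds, the bond orders are of Wiberg's kind, in the IAO basis and the charges are IAO charges. Do N1-C5 and N3-C2 change together, or one after the other? Along the path N3-C2 and N1-C5 change together.

The second matter needs energies. Unless the sentence names something else, read every energy as electronic energy at B3LYP-D3(BJ)/def2-SVP in the gas phase and every barrier as measured from the complex of the two partners. Where on the way does the transition state lie? The transition state comes at 43% of the stretch of the path in which the bonds change. And how high is it? The calculation finds for this saddle point a 21.7 kcal/mol barrier above the complex of the two partners, in electronic energy at B3LYP-D3(BJ)/def2-SVP in the gas phase. Right beside it we place a 25.6 kcal/mol barrier above the complex of the two partners, in electronic energy at ωB97M-V/def2-TZVP//B3LYP-D3(BJ)/def2-SVP in the gas phase.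

We turn to the atom pairs N1 with C5 and N3 with C2. The point at 50% of the stretch of the path in which the bonds change has an electronic energy at B3LYP-D3(BJ)/def2-SVP in the gas phase of 21.2 kcal/mol above the complex of the two partners, with 2.05 Å for N1-C5 (bond order 0.43), 2.07 Å for N3-C2 (0.45). The same two pairs, N1 with C5 and N3 with C2, stay on the board. The point at 96% of that stretch has an energy of -10.5 kcal/mol, with 1.60 Å for N1-C5 (bond order 0.89), 1.58 Å for N3-C2 (0.92). From the point at 96% of that stretch the energy has 10.9 kcal/mol yet to fall to the minimum at the product end of the path. The calculation gives a -21.4 kcal/mol reaction energy between the minima at the two ends of the path, in electronic energy at B3LYP-D3(BJ)/def2-SVP in the gas phase.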